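Begin at the reactant end of the path, before any bond has started to change, with the reaction as drawn: `CC(=O)OC[c:8]1[n:6][n:9][n:4](-c2ccccc2)[n:5]1>>CC(=O)OC[C:8]#[N+:5][N-:4]c1ccccc1.[N:6]#[N:9]`. The step drawn here, read from left to right, is a loss of dinitrogen from a 2,5-disubstituted tetrazole to a nitrile imine.

The tetrazole `CC(=O)OC[c:8]1[n:6][n:9][n:4](-c2ccccc2)[n:5]1` holds a five-membered ring of one carbon atom and four nitrogen atoms. Going round the ring from the carbon, the atoms run C8, N6, N9, N4, N5, and N5 is joined back to C8. The neighbours of each atom can be read directly from that sequence: N6 stands between C8 and N9, N9 stands between N6 and N4, and N5 stands between N4 and C8.

Two atoms of the ring bear substituents, and the other three bear none. C8 carries a methylene group, and that methylene group is bound to the single-bonded oxygen of an acetate ester, so the ester group stands one carbon away from the ring. N4 carries a phenyl ring directly. N5, N6 and N9 carry no substituent. The reactant as drawn has no formal charges.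

Two bonds of the ring break in this step. C8-N6 breaks on one side of the adjacent pair N6 and N9, and N4-N9 breaks on the other side. With both bonds cut, N6 and N9 leave the ring as a unit and depart as dinitrogen, `[N:6]#[N:9]`, in which N9-N6 is drawn as a triple bond.

The three ring atoms that remain, C8, N5 and N4, make up an open chain in the nitrile imine `CC(=O)OC[C:8]#[N+:5][N-:4]c1ccccc1`. In this product C8-N5 is drawn as a triple bond, N5 bears a formal positive charge and the adjacent N4 bears a formal negative charge. The substituents stay where they were: the methylene group with its ester remains on C8, at one end of the chain, and the phenyl ring remains on N4, at the other end. Every bond on the list of changes lies among the five atoms C8, N4, N5, N6 and N9, and C8-N6, N4-N9, C8-N5 and N9-N6 all change in the same step.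

At B3LYP-D3(BJ)/def2-SVP in the gas phase: electronic energies, counted from the minimum at the reactant end of the path; a bond's progress is the share made of its change in Wiberg bond order between the path's two ends. This step's barrier is 38.1 kcal/mol and its reaction energy +14.7 kcal/mol. The saddle point in numbers: C8-N6 1.76 Å (bond order 0.54) and N4-N9 2.26 Å (bond order 0.27). 69%: so far, on the mean, the two breaking bonds have come at the saddle point; over 74 steps of the class, computed alike, the median is 68%, and the middle eight tenths run from 67% to 71%: this step lies inside that span. These steps split at their median reaction energy, +20.4 kcal/mol: the less uphill half has its saddle points at a median of 68%, the other half at 69%: within a point of each other: in this class the two halves do not part; this step is of the less uphill half. Beside two other classes computed alike, from the most downhill on, each with its median reaction energy and the median of how far the bonds have come at its saddle points: 273 steps of the kind a 1,3-dipolar cycloaddition of a nitrile imine to an alkene: -56.0 kcal/mol, 23%; 32 steps of the kind a cycloreversion of a primary ozonide to a carbonyl oxide and a carbonyl compound: -10.1 kcal/mol, 54%; this step's own class, 74 steps: +20.4 kcal/mol, 68%. Eight of ten or more of the steps of this step's class keep within 3 points of its median; allow for as much on a next step of the class.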